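The benzene ring, the saturated ring fused to it, the cyclobutyl group on that ring's nitrogen and the morpholine ring keep their form on both sides of the step in `C1N([C:7]([N:9]2[CH2:3][CH2:8][CH:4]([CH2:6][CH2:5]2)[O:2]c2ccc3CCN(CCc3c2)C2CCC2)=[O:1])CCOC1`. No bond forms or breaks: this is a piperidine ring leaving its chair. The ring in motion runs C4-C6-C5-N9-C3-C8 and closes back to C4. Behind both geometries and energies stands the neural network potential OrbMol v2. On C4 sits O2, the ether oxygen that links the piperidine to the benzene ring. On N9 sits C7, the carbonyl carbon, which bears O1 and the morpholine nitrogen, making a urea. The drawing leaves several matters open. Which chair is the start, and where does O2 point in it? Into what form does the ring go? How much pucker does the ring carry along the way? How far does the urea turn on N9? The chair is the one in which O2 on C4 is equatorial. The two minima are a chair and a twist-boat. The other chair lies beyond this step and was left out. The total pucker of the ring reads 0.58 Å in the transition structure, against 0.56 Å in the chair and 0.76 Å in the twist-boat. The twist about C7-N9 (zero when flat) is about 25° at the transition state. Numbers mean gas-phase electronic energy, measured from the starting minimum. This step carries a barrier of 9.4 kcal/mol. The path was followed from one initial conformer. Counted from the start, the final form is 3.4 kcal/mol higher. The twist-boat faces a barrier of 6.0 kcal/mol for the way back. The potential imitates ωB97M-V in def2-TZVPD.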